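What is the barrier of the step `O=c1o[cH:6][cH:2][cH:3][cH:8]1.CC(=O)/[CH:5]=[CH:1]/N(C)C>>CC(=O)[C@@H:5]1[C@H:6]2OC(=O)[C@H:8]([CH:3]=[CH:2]2)[C@H:1]1N(C)C`, given that one saddle point can be quoted as several different numbers?

In the ring partner, C6 carries the ring oxygen and C8 stands next to the carbon of the ring carbonyl group. In the open-chain partner, C5 carries the acetyl group and C1 carries the dimethylamino group. As drawn, from left to right, this step is a Diels-Alder reaction of a 2-pyrone with an alkene. The new bonds are C8-C1 and C6-C5; C1-C5, C2-C6 and C3-C8 drop to single bonds, and C3-C2 rises to a double bond.

Three questions remain open. How high does the saddle point stand? What happens to that figure from one kind of energy to the next? And what changes when the count begins at another starting point?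

Throughout, the level is ωB97M-V/def2-TZVP//B3LYP-D3(BJ)/def2-SVP in the gas phase and the energies are given in electronic energy, unless something else is named; a barrier is counted from the separated molecules. The calculation gives the step a barrier of 16.0 kcal/mol in electronic energy above the separated molecules at ωB97M-V/def2-TZVP//B3LYP-D3(BJ)/def2-SVP in the gas phase.

Zero-point energy is the first correction, and it brings a barrier of 17.4 kcal/mol in electronic energy with zero-point energy above the separated molecules at ωB97M-V/def2-TZVP//B3LYP-D3(BJ)/def2-SVP in the gas phase. Enthalpy comes next, with a barrier of 16.7 kcal/mol in enthalpy above the separated molecules at ωB97M-V/def2-TZVP//B3LYP-D3(BJ)/def2-SVP in the gas phase.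

The free energy of activation is the difference in Gibbs free energy between the saddle point and the starting point of the count, and it is the quantity that enters the rate constant of transition state theory. For this step the computed value is a barrier of 31.5 kcal/mol in free energy (harmonic, 1 atm) above the separated molecules at ωB97M-V/def2-TZVP//B3LYP-D3(BJ)/def2-SVP in the gas phase. A separate treatment of the low modes brings a barrier of 31.9 kcal/mol in free energy (low modes after Grimme, 1 atm) above the separated molecules at ωB97M-V/def2-TZVP//B3LYP-D3(BJ)/def2-SVP in the gas phase.

The standard state is the last choice, and with it the step has a barrier of 29.6 kcal/mol in free energy (harmonic, 1 M) above the separated molecules at ωB97M-V/def2-TZVP//B3LYP-D3(BJ)/def2-SVP in the gas phase. Applied to the low-mode treatment, the same choice brings a barrier of 30.0 kcal/mol in free energy (low modes after Grimme, 1 M) above the separated molecules at ωB97M-V/def2-TZVP//B3LYP-D3(BJ)/def2-SVP in the gas phase.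

From where is the barrier counted? Every figure so far starts from the separated molecules. The two partners also form a complex, and that minimum is a second starting point. From it, the step has a barrier of 27.0 kcal/mol in electronic energy above the complex of the two partners at ωB97M-V/def2-TZVP//B3LYP-D3(BJ)/def2-SVP in the gas phase. The free-energy counterpart is a barrier of 29.2 kcal/mol in free energy (harmonic, 1 M) above the complex of the two partners at ωB97M-V/def2-TZVP//B3LYP-D3(BJ)/def2-SVP in the gas phase.

Where does the step lead? The step has a reaction energy of -5.5 kcal/mol in electronic energy between the minima at the two ends of the path at ωB97M-V/def2-TZVP//B3LYP-D3(BJ)/def2-SVP in the gas phase. The path shows a reaction energy of 4.8 kcal/mol in electronic energy between the minima at the two ends of the path at B3LYP-D3(BJ)/def2-SVP in the gas phase.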